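The cyanomethyl member: `C/[N:6]=[N+:2](\C)[N-:1]C(=O)C(F)(F)F.C/[CH:8]=[CH:3]/CC#N>>C[N:6]1[N:2](C)[N:1](C(=O)C(F)(F)F)[C@H:3](CC#N)[C@H:8]1C`. The methyl member: `C/[N:6]=[N+:2](\C)[N-:1]C(=O)C(F)(F)F.C/[CH:8]=[CH:3]/C>>C[N:6]1[N:2](C)[N:1](C(=O)C(F)(F)F)[C@@H:3](C)[C@@H:8]1C`. The pair shown is made of two reactions of a single class: from left to right as drawn, a 1,3-dipolar cycloaddition of an azimine to an alkene each time.

The two reactions differ in one group: C3 bears a cyanomethyl group in the cyanomethyl member and a methyl group in the methyl member. The left-hand side of each reaction holds two separate molecules. One is the azimine, identical in both members, a chain of three nitrogen atoms: N6 bears a methyl group and is double-bonded to N2, N2 bears a methyl group and a formal positive charge, and N1 bears a trifluoroacetyl group and a formal negative charge. The other is a trans alkene with the double bond C8-C3, and C8 bears a methyl group in both members. The right-hand side of each reaction is one molecule, a saturated five-membered ring of three nitrogen atoms and two carbon atoms, with no formal charges. Two bonds form, in both members alike: N6-C8 and N1-C3. N6-N2 drops to a single bond, and C8-C3 drops to a single bond. Around the ring the atoms run N1, N2, N6, C8, C3. The changed group sits directly on C3, an atom whose bonds change, on both sides of each reaction: on an alkene carbon at the left and on a ring carbon bonded to N1 at the right. In the cyanomethyl member, a methylene carbon is attached to C3; the cyano group stands on that methylene carbon, one atom removed from C3.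

Reactants and products keep their gas-phase structures, and the solvent model is applied to these in a single-point calculation; both reaction energies are defined alike: the difference between the separate, relaxed molecules of the two sides, with the left-hand side subtracted; which member has the lower, that is the more negative, reaction energy is said only for differences above 1.0 kcal/mol; the reaction energies compared are electronic ones, from the single level B3LYP-D3(BJ)/def2-SVP. Taken in the gas phase, the reaction energy is -49.3 kcal/mol in the cyanomethyl member's case and -38.2 kcal/mol in the methyl member's; the cyanomethyl member's reaction energy is the lower of the two, by 11.1 kcal/mol. The reaction energies in a conductor-like polarizable continuum model of acetonitrile are -41.6 kcal/mol (the cyanomethyl member) and -32.1 kcal/mol (the methyl member); the cyanomethyl member's reaction energy is the lower of the two, by 9.5 kcal/mol. On paper, the methyl member's reaction forwards and the cyanomethyl member's backwards add up to an exchange, whose energy is the methyl member's reaction energy less the cyanomethyl member's. From the gas phase to the conductor-like model of acetonitrile, +7.7 kcal/mol is the shift of the cyanomethyl member's reaction energy and +6.1 kcal/mol that of the methyl member's; the difference between the two changes by 1.6 kcal/mol, from +11.1 kcal/mol to +9.5 kcal/mol. For this class the count runs over 289 pairs, which draw on 214 reactions: a reaction energy shifts by 6.1 kcal/mol in the median, a difference by 1.0 kcal/mol (sizes only); eight in ten differences change by 1.7 kcal/mol at most; for the 224 pairs that can be ranked in the gas phase, the ranking in the conductor-like model of acetonitrile is the same in 193, reversed in 1 and too close to call in 30; this pair was itself counted. For one more pair from the class, estimate the difference in the conductor-like model of acetonitrile by the one in the gas phase; eight times out of ten the two lie within 1.7 kcal/mol; the ranking is kept in 193 of 224 ranked pairs; the 1.0 kcal/mol of a difference compares with 6.1 kcal/mol for a reaction energy on its own: at least double; what is measured is the change of medium, not the error of the continuum model. In this pair the difference changes by 1.6 kcal/mol, within the rule's 1.7 kcal/mol; and the cyanomethyl member keeps the lower reaction energy from the gas phase to the conductor-like model of acetonitrile.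

How often such an estimate holds was counted on some computed cases of the class; for further cases it may hold less often.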